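Student: Given `c1(CO[C@H]2[C@@H]3[C@H](n4c5nc(C[CH:9]=[CH2:6])nc(/C=C/C)c5nc4)O[C@]2(CO3)CO)ccccc1.[C:3](C1CCCCC1)#[N+:1][O-:4]>>O([C@@H]1[C@@]2(CO)O[C@@H](n3c4nc(nc(/C=C/C)c4nc3)C[C@H:9]3[CH2:6][C:3](=[N:1][O:4]3)C3CCCCC3)[C@@H]1OC2)Cc1ccccc1`, what happens to the bonds here, and how large is the barrier?

Tutor: The bonds to be made are C6-C3 and C9-O4. Neither stands in the reactants, and both stand in the product. Now look at what the atoms bring. C6 is the terminal methylene carbon of the allyl side chain. C9 is its neighbour, and it bears one hydrogen and the methylene link to the ring system. On the other molecule, C3 carries the cyclohexyl ring and is joined to N1, and N1 is joined to O4. N1 is drawn with a positive formal charge and O4 with a negative one.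

C6-C9 is drawn double in the substrate, and in the product it becomes single. C3-N1 is drawn triple in the cyclohexyl nitrile oxide and double in the product. N1-O4 is drawn single on both sides. C9 is drawn as a stereocentre in the product.

Elsewhere the substrate carries a second carbon-carbon double bond, in the propenyl group on the ring system, and the product shows it unchanged. The bicyclic part with its hydroxymethyl group and benzyloxy group also stands unchanged. The product has gained a five-membered ring, which carries the cyclohexyl ring.

As drawn, the step is a cycloaddition of a nitrile oxide to a terminal alkene.

That leaves several open questions. How long are the new bonds at the transition state? What are the bond orders of the changing bonds there? Which partner gives up charge? How large is the barrier, and what is the reaction energy? Let us take them one at a time. The origin of energies and structures is a neural network potential named OrbMol v2. The potential mimics ωB97M-V/def2-TZVPD. A small network trained on related steps at the potential's target DFT level corrected geometries and energies alike.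

The saddle point shows 2.18 Å for C6-C3 and 2.29 Å for C9-O4 at the saddle point. Set beside it, the product has C6-C3 of length 1.51 Å at the product end of the path and C9-O4 measuring 1.45 Å at the path's end.

Bond orders come next. One note on the words: GFN2-xTB gave the Wiberg bond orders and the charges. The transition state has a bond order of 0.26 for C6-C3 in the transition structure and a bond order of 0.18 for C9-O4. For the bonds the partners bring along, the same structure has a bond order of 1.70 for C6-C9, a bond order of 2.12 for C3-N1 and a bond order of 1.33 for N1-O4.

In which direction does charge move between the partners? In the calculation, the substrate has given up electron density at the transition state, and the cyclohexyl nitrile oxide has taken up electron density at the transition state.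

Now the energy. For this part, counting starts at the complex of both partners, with gas-phase electronic energy. How large is the barrier? The computed step has an activation barrier of 16.8 kcal/mol. And where does the step finish? The computation shows a reaction energy of -45.4 kcal/mol from one end of the path to the other. Only one starting conformer and arrangement of the partners was followed. Not drawn is a hydrogen bond at all three points, from a hydroxyl hydrogen to O4.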